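In `CC(C)[C:1]1=[C:4](C)[CH2:7][C:9](=[O:8])[CH2:5]1>>CC(C)[C:1]([C:4](C)=[CH2:7])=[CH2:5].[C-:9]#[O+:8]` an isopropyl group sits on C1 and a methyl group on C4, and each of these two ring carbons has a methylene neighbour, C5 on C1 and C7 on C4. The step drawn here, read from left to right, is a cheletropic loss of carbon monoxide from a cyclic ketone to a diene.

The left side is one molecule, a five-membered ring made up of C1, C4, C7, C9 and C5. C1 and C4 share the ring's carbon-carbon double bond, and C9 is the ketone carbon, double-bonded to O8 and flanked by the two methylene carbons. The right side holds two molecules: an open-chain diene and carbon monoxide. Two bonds break, C5-C9 and C7-C9, and C9 leaves the ring with O8 still attached. No pair of atoms that stands apart on the left is bonded on the right. In the carbon chain that remains, C5-C1 rises to a double bond, C4-C7 rises to a double bond, and C1-C4 drops to a single bond. C5 and C7 are now the two methylene ends of the diene, each with its two hydrogens, and C1 and C4 are its inner carbons. C9-O8 is drawn as a triple bond on the right, with a formal negative charge on C9 and a formal positive charge on O8.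

The geometries come from B3LYP-D3(BJ)/def2-SVP and stay the same at both levels; the comparison is of electronic energies in the gas phase; a reaction energy is the difference between the separate, relaxed molecules of the two sides. This step's reaction energy reads 34.0 kcal/mol at B3LYP-D3(BJ)/def2-SVP and 27.7 kcal/mol at B3LYP-D3(BJ)/def2-TZVP: the reaction energy shifts by -6.3 kcal/mol. Within the class, over 454 counted steps, the same change of level shifts the reaction energy by -6.3 kcal/mol in the median, by -6.9 kcal/mol to -5.6 kcal/mol in eight of ten; this step, one of those counted, lies inside that span. As to a further step of the class, its reaction energy at B3LYP-D3(BJ)/def2-SVP less 6.3 kcal/mol stands for the one at B3LYP-D3(BJ)/def2-TZVP, give or take 0.7 kcal/mol, that span's farthest reach from its median; what the margin covers is the shift's spread among the counted steps, not the error of either level. Worked on this step, 34.0 kcal/mol less 6.3 kcal/mol makes 27.7 kcal/mol: the value at B3LYP-D3(BJ)/def2-TZVP, to the tenth.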